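`[OH+]=C([CH:3]=[CH2:1])/[C:6](C(F)(F)F)=[CH:5]/C(F)(F)F`

A: The bond to make is C1-C5, and `[OH+]=C([CH:3]=[CH2:1])/[C:6](C(F)(F)F)=[CH:5]/C(F)(F)F>>OC1=[C:6](C(F)(F)F)[C@@H:5](C(F)(F)F)[CH2:1][CH+:3]1` draws it between the methylene end of the chain and the carbon at the far end, C5. Nothing is drawn as breaking.

B: What else changes in the drawing?

A: C1-C3 drops to a single bond, and C6-C5 drops to a single bond. The carbon that carries oxygen has a double bond to oxygen on the left; on the right it carries a hydroxyl group and has a double bond to C6. The positive charge stands on oxygen on the left and on C3 on the right. C5 and C6 each carry a trifluoromethyl group on both sides. The product holds a five-membered ring.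

B: What is the step called?

A: The step drawn here, read from left to right, is a Nazarov cyclisation.

B: Then how high is the saddle point on the way to that ring? Counted from where, and with which energy?

A: Our convention comes first: what follows is electronic energy at ωB97M-V/def2-TZVP on geometries from B3LYP-D3(BJ)/def2-SVP in the gas phase wherever nothing else is named, with each barrier counted from the reactant at its lowest located minimum. On that count the saddle point carries a barrier of 16.5 kcal/mol in electronic energy above the reactant at its lowest located minimum at ωB97M-V/def2-TZVP//B3LYP-D3(BJ)/def2-SVP in the gas phase.

B: The step has one reactant molecule. Is there a second place to start counting?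

A: Yes. Starting the count on the path itself, the calculation has a barrier of 16.2 kcal/mol in electronic energy above the minimum at the reactant end of the path at ωB97M-V/def2-TZVP//B3LYP-D3(BJ)/def2-SVP in the gas phase.

B: What happens to the figure when the geometries stay and the method changes?

A: On the geometries optimised at B3LYP-D3(BJ)/def2-SVP, the saddle point's and those of the minima on both sides, the barrier in electronic energy above the reactant at its lowest located minimum in the gas phase comes to 16.6 kcal/mol at B3LYP-D3(BJ)/def2-SVP, 13.8 kcal/mol at PBE0-D3(BJ)/def2-TZVP, 16.4 kcal/mol at ωB97X-D/6-311+G(d,p) and 16.5 kcal/mol at ωB97M-V/def2-TZVP.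

B: And each one set against the method of the geometries?

A: For the first comparison, set against B3LYP-D3(BJ)/def2-SVP, PBE0-D3(BJ)/def2-TZVP//B3LYP-D3(BJ)/def2-SVP lowers the barrier, counted from the reactant at its lowest located minimum, by 2.8 kcal/mol, both in electronic energy in the gas phase. For the second, set against B3LYP-D3(BJ)/def2-SVP, ωB97X-D/6-311+G(d,p)//B3LYP-D3(BJ)/def2-SVP moves the barrier, counted from the reactant at its lowest located minimum, by 0.2 kcal/mol, which counts as about the same, both in electronic energy in the gas phase.

B: Now put a continuum around the cation. What does each model do to the barrier?

A: In one solvent, going from the gas phase to a conductor-like polarizable continuum model of toluene at B3LYP-D3(BJ)/def2-SVP, in electronic energy, lowers the barrier, counted from the reactant at its lowest located minimum, by 1.3 kcal/mol, while going from the gas phase to the SMD (solvation model based on density) continuum model of toluene at B3LYP-D3(BJ)/def2-SVP, in electronic energy, lowers the barrier, counted from the reactant at its lowest located minimum, by 2.1 kcal/mol. In the other, going from the gas phase to a conductor-like polarizable continuum model of acetonitrile at B3LYP-D3(BJ)/def2-SVP, in electronic energy, lowers the barrier, counted from the reactant at its lowest located minimum, by 2.3 kcal/mol, while going from the gas phase to the SMD (solvation model based on density) continuum model of acetonitrile at B3LYP-D3(BJ)/def2-SVP, in electronic energy, lowers the barrier, counted from the reactant at its lowest located minimum, by 3.8 kcal/mol.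

B: Where does the step lead?

A: The step has a reaction energy of -8.8 kcal/mol in electronic energy between the minima at the two ends of the path at ωB97M-V/def2-TZVP//B3LYP-D3(BJ)/def2-SVP in the gas phase. It also has a reaction energy of -8.4 kcal/mol in electronic energy between the minima at the two ends of the path at B3LYP-D3(BJ)/def2-SVP in the gas phase.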